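`CC(=O)O[C@@H]1OC(=O)[C@](C)([C:4](C)=[O:9])[C@@H]1C(C)C.[FeH2:6]<-1<-2(<-[C-]#[O+])<-[P:1](CC[NH:8]1CC[P:5]2(C)C)(C)C`

Next to iron Fe6 sit the hydrides H6a and H6b, and your question starts from them: how high is the barrier here? Here is the step: `CC(=O)O[C@@H]1OC(=O)[C@](C)([C:4](C)=[O:9])[C@@H]1C(C)C.[FeH2:6]<-1<-2(<-[C-]#[O+])<-[P:1](CC[NH:8]1CC[P:5]2(C)C)(C)C>>CC(=O)O[C@@H]1OC(=O)[C@](C)([C@H:4](C)[O-:9])[C@@H]1C(C)C.[FeH+:6]<-1<-2(<-[P:1](C)(CC[NH:8]1CC[P:5]2(C)C)C)<-[C-]#[O+]`

In the starting complex Fe6 holds carbon monoxide and an amine pincer with two dimethylphosphino arms. At the start the two molecules form a single complex. Ketone carbon C4, bonded to O9, carries a methyl group and hangs from a quaternary carbon of a lactone ring, whose next carbon holds an isopropyl group. As drawn, the step is a hydride transfer from iron to a carbonyl carbon, which gives an ion pair. As drawn, C4-H6a forms while Fe6-H6a breaks. Behind both energies and geometries stands a neural network potential, OrbMol v2. The complex was taken as a singlet throughout.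

The forecaster had the structures, the type of step, the method and a remark on the start, but no number. The forecaster saw H6a sitting opposite another strong donor, H6b, and reasoned that this pairing, with the electron-rich phosphino arms and the amine donor, left H6a very hydridic and weakly held. Only the carbon monoxide withdrew electron density, and from its place beside H6a it offered modest restraint, while H6b and the pincer stood ready to stabilise the cationic iron once H6a had left. The forecaster judged C4 activated by the neighbouring quaternary centre with its electron-withdrawing lactone carbonyl and by the ring oxygens further away, yet it reasoned that the same centre and the isopropyl group hindered approach at some steric cost. H8 was taken to hydrogen-bond to O9 in the starting complex and more strongly as negative charge built, which made a gas-phase ion pair affordable by keeping the alkoxide tethered to the cation. With charge separating in the gas phase, the forecaster judged the step roughly neutral or mildly uphill from the precomplex, which placed the saddle near the middle of the transfer rather than very early. The barrier it settled on was modest, raised slightly by the hindrance and lowered by the hydricity and the hydrogen bond, with Fe6-H6a stretched and C4-H6a still long at the saddle.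

OrbMol v2 imitates ωB97M-V/def2-TZVPD, and a small network taught at that level on like steps corrected the electronic energies. The electronic energies contain no zero-point energy, while a hydrogen moves in this step. The scale is gas-phase electronic energy, from the starting form. Your answer is a saddle point 6.7 kcal/mol above the start. Only one starting arrangement and conformer of the partners was followed. The guess for the barrier, 12.0 kcal/mol, ended up 5.3 kcal/mol too high. The end minus the start comes to 0.9 kcal/mol, and the two count as level.

Now the hydrogen in transit. C4-H6a comes to 1.65 Å at the top of the barrier. On C4-H6a in the transition state the forecaster gave 1.62 Å, which is 0.03 Å too short. Fe6-H6a is 1.65 Å at the top of the barrier. The guess for Fe6-H6a in the transition structure, 1.72 Å, proved 0.07 Å too long. At the top of the barrier O9···H8 stands at 2.31 Å. At the top of the barrier N8-H8 reads 1.02 Å. O9-C4 is 1.24 Å at the top of the barrier. At the top of the barrier Fe6-H6b comes to 1.55 Å. Fe6-N8 is 2.08 Å at the top of the barrier. Fe6-P1 comes to 2.16 Å at the top of the barrier. At the top of the barrier Fe6-P5 is 2.21 Å.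

The step ends at an ion pair, in which O9 is held by H8 on N8. At the end H6a still bridges to Fe6, although the drawing gives no bond. No bond lengths are given for the start and the end, as too few were checked. Only this step of the cycle was computed.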